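What happens in the step `C#[C:7][CH:1](N)/[CH:4]=[CH:5]\[CH3:6]>>N/[CH:1]=[CH:4]/[CH:5]=[CH2:6].C#[CH:7]`, and what barrier does it carry in two kinds of calculation on one set of geometries, beside the other steps of its class? C1 is a saturated carbon that carries the amino group, one hydrogen, the ethynyl group through C7, and the alkene carbon C4. C7 is the inner carbon of that ethynyl group, and its triple bond runs to a terminal carbon with one hydrogen. C4 and C5 are joined by a double bond, drawn cis, and each bears one hydrogen. C5 also carries C6, a methyl carbon, and H6 is one of the three hydrogens on C6. A class means here the same pattern of bonds that form, break or change their order, between the same elements; its members are steps of two public data sets, computed anew. The reactant `C#[C:7][CH:1](N)/[CH:4]=[CH:5]\[CH3:6]` is an open chain of six carbons with an amino substituent, and in this step it comes apart into two molecules. The C1-C7 bond breaks, which cuts the chain between C1 and the ethynyl group. The C6-H6 bond breaks in the same step, and C7-H6 is the new bond. C4-C5 drops to a single bond. C1-C4 rises to a double bond, and C6-C5 rises to a double bond. At the saddle point the reacting atoms C1, C4, C5, C6, H6 and C7 form a ring of six atoms. The product `[CH2:6]=[CH:5]/[CH:4]=[CH:1]/N` is a conjugated diene: C1 now bears the amino group, one hydrogen and a double bond to C4, with the amino group and C5 drawn trans across that bond, and C6 is a methylene end. The other product `C#[CH:7]` is acetylene, in which C7 now bears the former H6 and keeps its triple bond. Electronic energies in the gas phase, barriers from the minimum at the reactant end of the path; both levels on geometries from B3LYP-D3(BJ)/def2-SVP. 51.3 kcal/mol at B3LYP/def2-SVP, 50.1 kcal/mol at B3LYP-D3(BJ)/def2-SVP: this step's barrier moves by -1.2 kcal/mol between the two. In its class, 30 steps computed alike, the same change comes to -1.1 kcal/mol in the median and to between -1.5 kcal/mol and -0.6 kcal/mol in eight of ten: this step lies inside that span. In eight of ten or more of these steps the class's median, added to the barrier at B3LYP/def2-SVP, gave the barrier at B3LYP-D3(BJ)/def2-SVP to within 0.5 kcal/mol: on a next step of the class computed alike allow for that much. For this step the sum is 50.2 kcal/mol and the barrier at B3LYP-D3(BJ)/def2-SVP 50.1 kcal/mol: 0.1 kcal/mol apart, within the allowance; with nothing added the two barriers lie 1.2 kcal/mol apart; this step is itself among the 30 steps counted. With the geometries unchanged, a better level, ωB97M-V/def2-TZVP, gives this step a barrier of 58.7 kcal/mol.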